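`NC(=O)[C:3](N)=[O:6].C[O:4][CH3:8]`

Which bonds have to be made and broken among C3, O4, O6 and C8 in `NC(=O)[C:3](N)=[O:6].C[O:4][CH3:8]>>C[O:4][C:3](N)(C(N)=O)[O:6][CH3:8]`? The class of this step gathers steps that start from two molecules, drawn from a public data set and recomputed alike, in each of which, as here, two carbon-oxygen bonds form, a carbon-oxygen bond breaks and a carbon-oxygen double bond becomes a single bond. In the steps of one class the same bonds change and the same ones share an atom; the members have at most 10 non-hydrogen atoms.

Note to self: start with the two molecules. One is oxamide, `NC(=O)[C:3](N)=[O:6]`, two amide groups joined through their carbonyl carbons. C3 is one of those carbonyl carbons. It carries an amino group, the other amide carbon and its carbonyl oxygen O6, which has no further neighbour. The other molecule is dimethyl ether, `C[O:4][CH3:8]`, where O4 is bonded to two methyl groups. C8 is the carbon of one of them, with three hydrogens and O4 as its neighbours.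

Now the changes, bond by bond. O4-C3 forms. C8-O6 forms. C8-O4 breaks. C3-O6 drops to a single bond. At the saddle point the reacting atoms C3, O4, C8 and O6 form a ring of four atoms.

What is new in the product, `C[O:4][C:3](N)([O:6][CH3:8])C(N)=O`: C3 bears four single bonds, to the amino nitrogen, the amide carbon, O4 and O6. O4 links C3 to its remaining methyl group, and O6 links C3 to C8, giving C3 two methoxy groups.

Barriers from the separated molecules, in electronic energy, in the gas phase, on geometries optimised at B3LYP-D3(BJ)/def2-SVP. The barrier of this step: 80.6 kcal/mol at M06-2X/def2-TZVP; 77.0 kcal/mol at ωB97M-V/def2-TZVP; the move, -3.6 kcal/mol. Of its class 102 steps are computed alike: for them that move has a median of -2.1 kcal/mol, and eight of ten lie between -3.4 kcal/mol and -1.1 kcal/mol: this step lies under the lower end of that span. Take the barrier at M06-2X/def2-TZVP of a next step computed alike and add the median of its class; the barrier at ωB97M-V/def2-TZVP should lie within 1.3 kcal/mol of that: eight of ten or more of the counted steps lay inside. Two distances for this step: 3.6 kcal/mol between its barriers at M06-2X/def2-TZVP and at ωB97M-V/def2-TZVP as they stand, 1.5 kcal/mol once the median is added (78.5 kcal/mol): the latter is outside the allowance. The 102 steps counted include this step.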